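`COc1ccc([C:2]2=[CH:1][C:9](=O)[C@@H:3]2OC)cc1>>COc1ccc(/[C:2]([CH:1]=[C:9]=O)=[CH:3]/OC)cc1`

`CO[C@@H:3]1[C:9](=O)[CH:1]=[C:2]1O[Si](C)(C)C>>CO/[CH:3]=[C:2](/O[Si](C)(C)C)[CH:1]=[C:9]=O`

One class holds both reactions shown: taken from left to right as drawn, either one is an electrocyclic ring opening of a cyclobutenone to a vinylketene.

Shared by both reactions: the left-hand side is a four-membered carbon ring holding a ketone and a ring double bond, and the right-hand side is an open chain ending in a ketene. Labels, for later me: C9 is the carbonyl carbon, C1 is the alkene carbon bonded to it and carries one hydrogen, C2 is the other alkene carbon, and C3 closes the ring between C2 and C9, carrying a hydrogen and a methoxy group. One bond is gone on the right: C9-C3 breaks, and with it the ring is gone. Nothing new is joined, since every bond on the right links atoms already bonded on the left. What the right has instead is a new bond pattern along the chain: C9-C1 rises to a double bond, C2-C3 rises to a double bond, and C1-C2 drops to a single bond. C9 ends up as the central ketene carbon. The stereocentre drawn at C3 is gone on the right.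

The one changed group stands on C2. The 4-methoxyphenyl member has a 4-methoxyphenyl group there, attached through a ring carbon; the trimethylsiloxy member has a trimethylsiloxy group there, attached through oxygen. On both sides of each reaction the group sits directly on C2, an atom whose bonds change, and C2 is next to C3, one end of the broken bond.

Neither the kind of energy nor the medium changes: each number is an electronic reaction energy in the gas phase; reactants and products keep the structures optimised at B3LYP-D3(BJ)/def2-SVP, at whichever level their energy is computed; two reaction energies within 1.0 kcal/mol of each other are too close to call; otherwise the more negative one is named as the lower; for both members the reaction energy is taken between the reactant and the product, each at its lowest located minimum, right-hand side less left-hand side.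

Taken at M06-2X/def2-TZVP, the reaction energy is -1.5 kcal/mol in the 4-methoxyphenyl member's case and 2.8 kcal/mol in the trimethylsiloxy member's, so that the 4-methoxyphenyl member lies 4.3 kcal/mol lower.

For the reaction energy at ωB97M-V/def2-TZVP the calculation returns 0.6 kcal/mol for the 4-methoxyphenyl member and 5.5 kcal/mol for the trimethylsiloxy member, so that the 4-methoxyphenyl member lies 4.9 kcal/mol lower.

The difference, the trimethylsiloxy member's reaction energy less the 4-methoxyphenyl member's, is itself a reaction energy: that of a formal exchange, the trimethylsiloxy member's reaction run forwards and the 4-methoxyphenyl member's run backwards.

Between M06-2X/def2-TZVP and ωB97M-V/def2-TZVP the shifts in reaction energy are +2.1 kcal/mol for the 4-methoxyphenyl member, +2.7 kcal/mol for the trimethylsiloxy member: the difference goes from +4.3 kcal/mol to +4.9 kcal/mol, a change of 0.6 kcal/mol.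

From 307 reactions of this class 350 pairs were formed and counted: a pair's difference changes by a median of 0.3 kcal/mol, against 2.4 kcal/mol for a reaction energy alone, both as sizes; in eight pairs out of ten the change is 0.6 kcal/mol or less; for the 247 pairs that can be ranked at M06-2X/def2-TZVP, the ranking at ωB97M-V/def2-TZVP is the same in 229, reversed in none and too close to call in 18; this pair is part of that count.

For a pair of the class that was not counted, estimate the difference at ωB97M-V/def2-TZVP by the one at M06-2X/def2-TZVP; eight times out of ten the two lie within 0.6 kcal/mol; the lower member stays the lower in 229 of 247 pairs that can be ranked; single reaction energies are shifted at least twice as much, 2.4 kcal/mol against 0.3 kcal/mol in the median; the counts compare one setting with the other and give no verdict on either level.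

In this pair the difference changes by 0.6 kcal/mol, within the rule's 0.6 kcal/mol; the 4-methoxyphenyl member stays the lower member, at M06-2X/def2-TZVP and at ωB97M-V/def2-TZVP.

How often such an estimate holds was counted on some computed cases of the class; for further cases it may hold less often.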